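Student: When somebody quotes the barrier of this cycloaddition, which number do they mean?

Tutor: Let us begin with the structures. One partner is `[CH:1]#[N+:6][CH2-:2]`, three heavy atoms in a row: C1, which bears a hydrogen, then N6 with a formal positive charge, then the methylene carbon C2 with a formal negative charge. The other partner is `CS[C:3](C)=[CH2:4]`, an alkene whose carbon C3 bears a methyl group and a methylthio group, while C4 is a plain methylene end. In the product `CS[C@@:3]1(C)[CH:1]=[N:6][CH2:2][CH2:4]1` the new bond C1-C3 forms and the new bond C2-C4 forms, so a ring of five atoms closes, and C3-C4 drops to a single bond while C1-N6 drops from a triple to a double bond. C3 ends up with four different neighbours.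

That is one step with one saddle point. How high does it lie, and against what is its height counted? For the numbers that come now, the level is ωB97M-V/def2-TZVP//B3LYP-D3(BJ)/def2-SVP in the gas phase and the energies are given in electronic energy, unless something else is named; a barrier is counted from the separated molecules. With that convention the calculation gives a barrier in electronic energy above the separated molecules at ωB97M-V/def2-TZVP//B3LYP-D3(BJ)/def2-SVP in the gas phase that comes to 8.0 kcal/mol.

Now walk through the kinds of energy. With the vibrational ground state included, we get a barrier in electronic energy with zero-point energy above the separated molecules at ωB97M-V/def2-TZVP//B3LYP-D3(BJ)/def2-SVP in the gas phase that comes to 9.2 kcal/mol. The thermal step then leads to a barrier in enthalpy above the separated molecules at ωB97M-V/def2-TZVP//B3LYP-D3(BJ)/def2-SVP in the gas phase that comes to 8.7 kcal/mol. What does the free energy do? For the same saddle point it is a barrier in free energy (harmonic, 1 atm) above the separated molecules at ωB97M-V/def2-TZVP//B3LYP-D3(BJ)/def2-SVP in the gas phase that comes to 20.9 kcal/mol. Treat the soft vibrations with more care and the result is a barrier in free energy (low modes after Grimme, 1 atm) above the separated molecules at ωB97M-V/def2-TZVP//B3LYP-D3(BJ)/def2-SVP in the gas phase that comes to 21.1 kcal/mol.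

A free energy also needs a standard state. For dissolved species the standard state is a fixed reference concentration of one mole per litre for every species, in place of the reference pressure used for a gas. With this reference the harmonic value becomes a barrier in free energy (harmonic, 1 M) above the separated molecules at ωB97M-V/def2-TZVP//B3LYP-D3(BJ)/def2-SVP in the gas phase that comes to 19.0 kcal/mol.

The remaining question is the starting point of the count. The two partners form a complex on their way to the saddle point, and that complex is a zero of its own. Counted from there, the same saddle point has a barrier in electronic energy above the complex of the two partners at ωB97M-V/def2-TZVP//B3LYP-D3(BJ)/def2-SVP in the gas phase that comes to 12.7 kcal/mol. The free energy from this zero is a barrier in free energy (harmonic, 1 atm) above the complex of the two partners at ωB97M-V/def2-TZVP//B3LYP-D3(BJ)/def2-SVP in the gas phase that comes to 15.5 kcal/mol. How far apart do the two zeros lie at the level of the geometry? There, counted from the complex of the two partners the barrier in electronic energy at B3LYP-D3(BJ)/def2-SVP in the gas phase is 6.3 kcal/mol higher than counted from the separated molecules. One caution: in a basis of this size each partner borrows the other's basis functions once the two are close, which lowers the complex and the transition state by a few kcal/mol against the separated molecules (basis-set superposition).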